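`C[C:3](=[O:6])/[CH:1]=[CH:5]/Cl.c1coc([CH:4]=[CH2:7])c1`

I start with what is drawn. C3 carries a methyl group and the carbonyl oxygen O6. C5 carries the chlorine. C1 stands between them, joined to C3 and doubly bonded to C5. In the other molecule, C4 carries the furan ring and C7 is the methylene end of the double bond. Here is the step as drawn: `C[C:3](=[O:6])/[CH:1]=[CH:5]/Cl.c1coc([CH:4]=[CH2:7])c1>>C[C:3]1=[CH:1][C@H:5](Cl)[CH2:7][C@H:4](c2ccco2)[O:6]1`.

I pair the ends. C5-C7 forms and O6-C4 forms. So a ring of six atoms closes in the product. C1-C3 rises to a double bond. C5-C1, C3-O6 and C7-C4 each drop to a single bond.

The step drawn here, read from left to right, is a hetero-Diels-Alder reaction of a heterodiene with an alkene.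

From these groups the forecaster expected the chlorine to draw electron density out of the heterodiene and lower its empty orbital. It expected the furan ring to raise the filled orbital of the alkene. The forecaster reasoned that the furan ring should pull the barrier down. For the reaction energy, the forecaster reasoned that trading two pi bonds for two sigma bonds should release energy. It expected the lost conjugation at the carbonyl to temper that gain.

Now the height of the barrier. Energies are given in electronic energy at ωB97M-V/def2-TZVP//B3LYP-D3(BJ)/def2-SVP in the gas phase and a barrier is counted from the separated molecules, unless something else is named. The calculation gives a barrier that comes to 22.6 kcal/mol in electronic energy above the separated molecules at ωB97M-V/def2-TZVP//B3LYP-D3(BJ)/def2-SVP in the gas phase. The blind forecast of 18.0 kcal/mol for the barrier in electronic energy above the separated molecules at ωB97M-V/def2-TZVP//B3LYP-D3(BJ)/def2-SVP in the gas phase lies 4.6 kcal/mol under the calculated value.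

I take the kinds of energy in turn. With zero-point energy I get a barrier that comes to 24.1 kcal/mol in electronic energy with zero-point energy above the separated molecules at ωB97M-V/def2-TZVP//B3LYP-D3(BJ)/def2-SVP in the gas phase. Enthalpy gives a barrier that comes to 23.3 kcal/mol in enthalpy above the separated molecules at ωB97M-V/def2-TZVP//B3LYP-D3(BJ)/def2-SVP in the gas phase. The free energy comes next, and I write down a barrier that comes to 37.6 kcal/mol in free energy (harmonic, 1 atm) above the separated molecules at ωB97M-V/def2-TZVP//B3LYP-D3(BJ)/def2-SVP in the gas phase. The low modes can be treated another way, which leaves a barrier that comes to 38.3 kcal/mol in free energy (low modes after Grimme, 1 atm) above the separated molecules at ωB97M-V/def2-TZVP//B3LYP-D3(BJ)/def2-SVP in the gas phase.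

The standard state of a free energy for dissolved species is the fixed concentration to which every species is referred, in place of a fixed pressure. With that change I reach a barrier that comes to 35.7 kcal/mol in free energy (harmonic, 1 M) above the separated molecules at ωB97M-V/def2-TZVP//B3LYP-D3(BJ)/def2-SVP in the gas phase. The same standard state on the Grimme treatment gives a barrier that comes to 36.4 kcal/mol in free energy (low modes after Grimme, 1 M) above the separated molecules at ωB97M-V/def2-TZVP//B3LYP-D3(BJ)/def2-SVP in the gas phase.

Now I keep the geometries and change the method. Level after level on the same structures (the saddle point and the minima on both sides, from B3LYP-D3(BJ)/def2-SVP), the barrier in electronic energy above the separated molecules in the gas phase reads 14.1 kcal/mol at B3LYP-D3(BJ)/def2-SVP, 13.0 kcal/mol at B3LYP-D3(BJ)/6-31G(d), 12.5 kcal/mol at PBE0-D3(BJ)/def2-SVP and 22.6 kcal/mol at ωB97M-V/def2-TZVP. I check each change on its own. In electronic energy in the gas phase, the change from B3LYP-D3(BJ)/def2-SVP to B3LYP-D3(BJ)/6-31G(d)//B3LYP-D3(BJ)/def2-SVP lowers the barrier, counted from the separated molecules, by 1.1 kcal/mol. The other functional is next. In electronic energy in the gas phase, the change from B3LYP-D3(BJ)/def2-SVP to PBE0-D3(BJ)/def2-SVP//B3LYP-D3(BJ)/def2-SVP lowers the barrier, counted from the separated molecules, by 1.6 kcal/mol.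

Then I surround the molecules with a continuum. At B3LYP-D3(BJ)/def2-SVP, in electronic energy, a conductor-like polarizable continuum model of acetonitrile in place of the gas phase moves the barrier, counted from the separated molecules, by 0.8 kcal/mol: the two values count as about the same. With the second model for that solvent, at B3LYP-D3(BJ)/def2-SVP, in electronic energy, the SMD (solvation model based on density) continuum model of acetonitrile in place of the gas phase moves the barrier, counted from the separated molecules, by 0.5 kcal/mol: the two values count as about the same. Now toluene. At B3LYP-D3(BJ)/def2-SVP, in electronic energy, a conductor-like polarizable continuum model of toluene in place of the gas phase moves the barrier, counted from the separated molecules, by 0.4 kcal/mol: the two values count as about the same. The second continuum tells me that at B3LYP-D3(BJ)/def2-SVP, in electronic energy, the SMD (solvation model based on density) continuum model of toluene in place of the gas phase moves the barrier, counted from the separated molecules, by 0.6 kcal/mol: the two values count as about the same.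

Last, where the step leads. The computed path has a reaction energy that comes to -18.2 kcal/mol in electronic energy between the minima at the two ends of the path at B3LYP-D3(BJ)/def2-SVP in the gas phase. It also shows a reaction energy that comes to -22.3 kcal/mol in electronic energy between the minima at the two ends of the path at ωB97M-V/def2-TZVP//B3LYP-D3(BJ)/def2-SVP in the gas phase. The two sides give a reaction energy that comes to -28.8 kcal/mol in electronic energy between the separate, relaxed molecules of the two sides at ωB97M-V/def2-TZVP//B3LYP-D3(BJ)/def2-SVP in the gas phase. The blind forecast of -22.0 kcal/mol for the reaction energy in electronic energy between the separate, relaxed molecules of the two sides at ωB97M-V/def2-TZVP//B3LYP-D3(BJ)/def2-SVP in the gas phase lies 6.8 kcal/mol over the calculated value.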